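`FC(F)[C:1]#[N+:5][CH2-:9].FC(F)(F)[N:2]=[CH2:6]`

Student: What happens in this ring closure when the group on C1 is changed from methoxymethyl to difluoromethyl?

Tutor: Start with what stays the same. Both reactions use the same partner, `[CH2:6]=[N:2]C(F)(F)F`, with a trifluoromethyl group on N2. In both, the other molecule carries the chain C1, N5, C9, with a formal positive charge on N5 and a formal negative charge on C9. Here is the difluoromethyl reaction as drawn: `FC(F)[C:1]#[N+:5][CH2-:9].FC(F)(F)[N:2]=[CH2:6]>>FC(F)[C:1]1=[N:5][CH2:9][N:2](C(F)(F)F)[CH2:6]1`. Two bonds form, C1-C6 and C9-N2, while C1-N5 drops to a double bond and C6-N2 drops to a single bond. The product holds a five-membered ring.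

Now the one change. The difluoromethyl member starts from `[CH2-:9][N+:5]#[C:1]C(F)F`, and the methoxymethyl member starts from `[CH2-:9][N+:5]#[C:1]COC`. The group sits directly on C1, an atom that takes on a new bond. That leaves three questions. How high is the barrier in each member? What do the new bonds look like at each transition state? Where does each reaction end?

Take the energies in this convention: energies are given in electronic energy at ωB97M-V/def2-TZVP//B3LYP-D3(BJ)/def2-SVP in the gas phase and a barrier is counted from the complex of the two partners, unless something else is named. Turning to the barrier, from the methoxymethyl member to the difluoromethyl member the barrier in electronic energy above the complex of the two partners at ωB97M-V/def2-TZVP//B3LYP-D3(BJ)/def2-SVP in the gas phase goes up by 1.7 kcal/mol, from 2.2 kcal/mol to 3.9 kcal/mol.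

Next come the transition states. The group stands on C1. The bond to ask about next is C1-C6. The calculation has a C1-C6 distance of 2.24 Å at the transition state of the methoxymethyl member, and beside it a C1-C6 distance of 2.21 Å at the transition state of the difluoromethyl member. The other new bond is C9-N2, at the carbon with the formal negative charge. Here, C9-N2 at the transition state of the methoxymethyl member, 2.74 Å, is longer than that bond at the transition state of the difluoromethyl member, 2.70 Å.

How far has each bond changed by then? Here the bond orders are of Wiberg's kind, in the IAO basis, at B3LYP-D3(BJ)/def2-SVP. On that measure, the two members are about the same in the share of its change in bond order that C1-C6 has made and the share of its change in bond order that C9-N2 has made, all at the transition state. And the position of the saddle point along the path? The transition state is early in both members.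

Where does the step end? The reaction energy in electronic energy between the minima at the two ends of the path at ωB97M-V/def2-TZVP//B3LYP-D3(BJ)/def2-SVP in the gas phase for the difluoromethyl member, -69.1 kcal/mol, is lower than that for the methoxymethyl member, -66.4 kcal/mol.

The two saddle points can also be read with the energies of the geometry's own method. The methoxymethyl member has a 1.1 kcal/mol barrier in electronic energy above the complex of the two partners at B3LYP-D3(BJ)/def2-SVP in the gas phase for the methoxymethyl member. The difluoromethyl member has a 2.0 kcal/mol barrier in electronic energy above the complex of the two partners at B3LYP-D3(BJ)/def2-SVP in the gas phase for the difluoromethyl member.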